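Look at the two ends of this chain, where the groups of interest sit: `O=[C:1]=[C:6](OC(F)(F)F)/[CH:3]=[CH:9]\[CH:7]=[CH2:2]>>O=[C:1]1[CH2:2][CH:7]=[CH:9][CH:3]=[C:6]1OC(F)(F)F`. The step drawn here, read from left to right, is a six-electron ring closure of a dienylketene to a cyclohexa-2,4-dienone. What sits on the reacting atoms? At one end you have C1, the ketene carbon, which carries a doubly bonded oxygen and is doubly bonded to C6. At the other end you have C2, a methylene end, doubly bonded to C7. C6, right beside C1, bears the trifluoromethoxy group through its oxygen, and its remaining bond runs to C3. Which bond is new? C1-C2 forms, and this closes a six-membered ring of C1, C2, C7, C9, C3 and C6. What happens to the drawn bonds of the chain? C1-C6, C3-C9 and C7-C2 each drop to a single bond, while C6-C3 and C9-C7 each rise to a double bond. In the product, C1 is a ring carbonyl carbon bonded to C2 and C6, and C2 is a ring methylene carbon between C1 and C7. Both barriers are electronic energies in the gas phase, counted from the reactant at its lowest located minimum, on geometries from B3LYP-D3(BJ)/def2-SVP. 8.6 kcal/mol at M06-2X/def2-TZVP, 7.7 kcal/mol at ωB97M-V/def2-TZVP: this step's barrier moves by -0.9 kcal/mol between the two. Eight of ten of the 115 steps of its class computed alike show a move between -1.1 kcal/mol and -0.4 kcal/mol, with a median of -0.7 kcal/mol: this step lies inside that span. For a next step of this class computed alike, add the class's median to its barrier at M06-2X/def2-TZVP and allow 0.4 kcal/mol either way for the barrier at ωB97M-V/def2-TZVP: eight of ten or more of the counted steps lay inside. Left as it stands, this step's 8.6 kcal/mol at M06-2X/def2-TZVP lies 0.9 kcal/mol from its barrier at ωB97M-V/def2-TZVP; the sum with the median, 7.9 kcal/mol, is 0.2 kcal/mol off, within the allowance. The 115 steps counted include this step.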